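Which groups sit on or next to the reacting atoms of this step, `C1CC1[N+:9](=[CH2:5])[O-:2].FC(F)(F)C[C:7]#[CH:1]>>FC(F)(F)C[C:7]1=[CH:1][O:2][N:9](C2CC2)[CH2:5]1`?

As drawn, from left to right, this step is a 1,3-dipolar cycloaddition of a nitrone to an alkyne.

The nitrone, `[CH2:5]=[N+:9]([O-:2])C1CC1`, carries a cyclopropyl ring on N9, and N9 bears a formal positive charge. N9 is double-bonded to C5, a methylene end, and singly bonded to O2, which bears a formal negative charge. The alkyne, `[CH:1]#[C:7]CC(F)(F)F`, is terminal: C1 carries one hydrogen, and C7 carries a methylene group that links it to a trifluoromethyl group.

What stands on the other side? One molecule stands there, `FC(F)(F)CC1=CON(C2CC2)C1`, with a new five-membered ring that holds one oxygen and one nitrogen. It carries no formal charges.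

Which bonds are new? Two bonds form, C5-C7 and O2-C1. As drawn, the oxygen of the nitrone pairs with the alkyne carbon that bears the hydrogen, and the methylene end pairs with the alkyne carbon that bears the trifluoroethyl chain.

Which bonds are gone? No pair of atoms comes apart in the drawing. What is gone is one bond of each multiple link: C5-N9 drops to a single bond, and the triple bond C7-C1 drops to a double bond.

Energies, geometries and harmonic frequencies alike come from B3LYP-D3(BJ)/def2-SVP, gas phase; each reaction energy is the difference between the separate, relaxed molecules of the two sides: what the product side has, less what the reactant side has; throughout this class two molecules become one. The electronic reaction energy of this step, -51.7 kcal/mol, becomes -47.6 kcal/mol with zero-point energy: the correction amounts to +4.1 kcal/mol. Zero-point energy is what vibrations hold even at absolute zero; two molecules end as one, so free motion has turned into further vibrations, and the product side holds more zero-point energy. Across all classes, over 22,029 computed steps in which two molecules become one (none larger than 28 non-hydrogen atoms), the correction has a median of +4.5 kcal/mol, and four in five lie between +3.4 kcal/mol and +5.6 kcal/mol; without a class to go by, the estimate is the electronic reaction energy plus 4.5 kcal/mol, give or take 1.1 kcal/mol. That margin comes from the classes counted, most of them cycloadditions, and holds less often outside them. In this one class 424 steps are counted: median correction +3.9 kcal/mol, four fifths of them between +3.3 kcal/mol and +4.3 kcal/mol; this step's own correction lies inside that range. The reaction energy with zero-point energy of a further step of this class is estimated by its electronic reaction energy plus 3.9 kcal/mol, the margin being 0.6 kcal/mol, as far as that range reaches from the median; neither margin says how accurate a reaction energy is at this level: each measures the spread of the correction. Here the rule by the count of molecules yields -47.2 kcal/mol and the calculation -47.6 kcal/mol: a gap of 0.4 kcal/mol, inside that rule's margin of 1.1 kcal/mol. Worked with the class's median, -51.7 kcal/mol plus 3.9 kcal/mol comes to -47.8 kcal/mol, 0.2 kcal/mol from the computed -47.6 kcal/mol, inside the class's margin of 0.6 kcal/mol; on this step the class's rule is the closer of the two.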